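`Brc1ccc[n:7]c1.C1CC1[C:4](=[O:8])[O:1][OH:3]`

In the first reactant, N7 is a ring nitrogen with a lone pair, and a bromine stands on a ring carbon separated from N7 by one further ring carbon. In the second reactant, C4 bears a cyclopropyl group, the doubly bonded O8 and the singly bonded O1; O1 is bonded to O3, and O3 carries H3. The reaction as drawn is `Brc1ccc[n:7]c1.C1CC1[C:4](=[O:8])[O:1][OH:3]>>Brc1ccc[n+:7]([O-:3])c1.C1CC1[C:4]([OH:8])=[O:1]`.

The step drawn here, read from left to right, is an oxidation of a pyridine at nitrogen to its N-oxide by a peracid.

N7-O3 and H3-O8 are the new bonds, while O3-H3 and O3-O1 break. O1-C4 gains double-bond character, and C4-O8 drops to a single bond.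

From the structures one would expect the lone pair of N7 to attack O3 within a cyclic arrangement of O3, O1, C4, O8 and H3. The forecaster reasoned that well synchronized bond changes would keep the barrier in check. The bromine should draw electron density away inductively and weaken N7 as a nucleophile, which would nudge the barrier upward. The forecaster judged that a strong nitrogen-oxygen bond and the oxygen-hydrogen bond of a carboxylic acid would replace the weak oxygen-oxygen bond. It expected a strongly exothermic step, with the bromine trimming the exothermicity slightly.

The level is ωB97M-V/def2-TZVP//B3LYP-D3(BJ)/def2-SVP in the gas phase, the energies are given in electronic energy and a barrier is counted from the separated molecules, unless something else is named. The calculation finds a 24.6 kcal/mol barrier at ωB97M-V/def2-TZVP//B3LYP-D3(BJ)/def2-SVP in the gas phase, in electronic energy, above the separated molecules. On the height of the saddle point, the blind forecast of 17.0 kcal/mol for the barrier in electronic energy above the separated molecules at ωB97M-V/def2-TZVP//B3LYP-D3(BJ)/def2-SVP in the gas phase lies 7.6 kcal/mol under the calculated value.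

Zero-point energy brings a 24.3 kcal/mol barrier at ωB97M-V/def2-TZVP//B3LYP-D3(BJ)/def2-SVP in the gas phase, in electronic energy with zero-point energy, above the separated molecules. The enthalpy of activation is the difference in enthalpy between the saddle point and the starting molecules, with zero-point energy, thermal energy and the pressure-volume term added to the electronic energy. For this quantity the saddle point has a 24.4 kcal/mol barrier at ωB97M-V/def2-TZVP//B3LYP-D3(BJ)/def2-SVP in the gas phase, in enthalpy, above the separated molecules. Free energy comes next, with a 35.1 kcal/mol barrier at ωB97M-V/def2-TZVP//B3LYP-D3(BJ)/def2-SVP in the gas phase, in free energy (harmonic, 1 atm), above the separated molecules. The treatment of the low modes then yields a 37.0 kcal/mol barrier at ωB97M-V/def2-TZVP//B3LYP-D3(BJ)/def2-SVP in the gas phase, in free energy (low modes after Grimme, 1 atm), above the separated molecules. The change of standard state appears in a 33.2 kcal/mol barrier at ωB97M-V/def2-TZVP//B3LYP-D3(BJ)/def2-SVP in the gas phase, in free energy (harmonic, 1 M), above the separated molecules. With the low modes treated after Grimme, the same change appears in a 35.1 kcal/mol barrier at ωB97M-V/def2-TZVP//B3LYP-D3(BJ)/def2-SVP in the gas phase, in free energy (low modes after Grimme, 1 M), above the separated molecules.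

Beyond the saddle point lies the end of the step. The path ends with a reaction energy of -25.1 kcal/mol at ωB97M-V/def2-TZVP//B3LYP-D3(BJ)/def2-SVP in the gas phase, in electronic energy, between the minima at the two ends of the path. The geometry level has a reaction energy of -27.4 kcal/mol at B3LYP-D3(BJ)/def2-SVP in the gas phase, in electronic energy, between the minima at the two ends of the path. The step also has a reaction energy of -20.4 kcal/mol at ωB97M-V/def2-TZVP//B3LYP-D3(BJ)/def2-SVP in the gas phase, in electronic energy, between the separate, relaxed molecules of the two sides. The blind forecast of -41.0 kcal/mol for the reaction energy in electronic energy between the separate, relaxed molecules of the two sides at ωB97M-V/def2-TZVP//B3LYP-D3(BJ)/def2-SVP in the gas phase lies 20.6 kcal/mol under the calculated value.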